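In `[CH:3]#[N+:4][CH2-:1].COc1ccccc1[C:9]#[C:7]C>>COc1ccccc1[C:9]1=[C:7](C)[CH2:1][N:4]=[CH:3]1`, two bonds have to be made, C3-C9 and C1-C7, and none has to be broken. As drawn, from left to right, this step is a 1,3-dipolar cycloaddition of a nitrile ylide to an alkyne. The ylide `[CH:3]#[N+:4][CH2-:1]` is a chain of three heavy atoms: C3 bears one hydrogen and is triply bonded to N4, which carries the formal positive charge, and N4 is singly bonded to the methylene carbon C1, which carries the formal negative charge. The alkyne `C[C:7]#[C:9]c1ccccc1OC` has two different ends. Its C7 bears a methyl group, and its C9 bears a phenyl ring with a methoxy group on the ring carbon next to the point of attachment. The drawn pairing joins the hydrogen-bearing end of the ylide to the aryl-bearing alkyne carbon and the methylene end to the methyl-bearing one. The product `COc1ccccc1[C:9]1=[C:7](C)[CH2:1][N:4]=[CH:3]1` holds a new five-membered ring of C3, C9, C7, C1 and N4 and carries no formal charge. In this ring C9-C7 drops to a double bond, the triple bond of the ylide has become a carbon-nitrogen double bond, and C1 is a ring methylene. Both barriers are electronic energies in the gas phase, counted from the separated molecules, on geometries from B3LYP-D3(BJ)/def2-SVP. From B3LYP-D3(BJ)/def2-SVP to ωB97M-V/def2-TZVP this step's barrier goes from 9.2 kcal/mol to 11.6 kcal/mol: by +2.4 kcal/mol. Of its class 143 steps are computed alike: for them that move has a median of +2.8 kcal/mol, and eight of ten lie between +2.2 kcal/mol and +3.5 kcal/mol: this step lies inside that span. What to allow for on a next step of this class computed alike: 0.7 kcal/mol around the barrier at B3LYP-D3(BJ)/def2-SVP with the class's median added, as in eight of ten or more of these steps. Taken as it is, this step's barrier at B3LYP-D3(BJ)/def2-SVP misses the one at ωB97M-V/def2-TZVP by 2.4 kcal/mol; once the median is added the distance is 0.4 kcal/mol (the sum: 12.0 kcal/mol): within the allowance. This step belongs to the 143 steps counted.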